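Reading the drawings: the two reactions to compare are `O=[N+]([O-])c1ccc([N:9]=[N+:2]=[N-:5])cc1.FC(F)(F)C[C:7]#[CH:1]>>O=[N+]([O-])c1ccc(-[n:9]2[n:2][n:5][c:7](CC(F)(F)F)[cH:1]2)cc1` and `COC[N:9]=[N+:2]=[N-:5].FC(F)(F)C[C:7]#[CH:1]>>COC[n:9]1[n:2][n:5][c:7](CC(F)(F)F)[cH:1]1`. The alkyne is the same in both, `[CH:1]#[C:7]CC(F)(F)F`: C1 is its terminal carbon, and C7 carries the trifluoroethyl group. The azides are `[N-:5]=[N+:2]=[N:9]c1ccc([N+](=O)[O-])cc1`, with a 4-nitrophenyl ring on N9, and `COC[N:9]=[N+:2]=[N-:5]`, with a methoxymethyl chain on N9. The products are `O=[N+]([O-])c1ccc(-[n:9]2[cH:1][c:7](CC(F)(F)F)[n:5][n:2]2)cc1` and `COC[n:9]1[cH:1][c:7](CC(F)(F)F)[n:5][n:2]1`, each with a five-membered ring. Two bonds form, N9-C1 and N5-C7. The group that varies therefore sits directly on an atom that gains a bond.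

From the structures one would expect the 4-nitrophenyl ring to pull electron density out of the azide through conjugation. The forecaster reasoned that this would lower the azide's empty level and strengthen back-donation from the alkyne. It reasoned that the ring would also take up the charge developing at N9 and make the azide easier to bend. The methoxymethyl azide was expected to have no such help with its bending. The forecaster concluded that the 4-nitrophenyl member would have the lower barrier, and it guessed a size for the gap.

The setting, unless another is named: electronic energy, ωB97M-V/def2-TZVP//B3LYP-D3(BJ)/def2-SVP, the gas phase, with a barrier measured from the separated molecules. The blind forecast that the 4-nitrophenyl member would have the lower barrier does not hold: the barrier in electronic energy above the separated molecules at ωB97M-V/def2-TZVP//B3LYP-D3(BJ)/def2-SVP in the gas phase for the 4-nitrophenyl member, 19.5 kcal/mol, is higher than that for the methoxymethyl member, 18.2 kcal/mol. As for the size of the gap, the blind forecast of 2.0 kcal/mol for the gap by which the 4-nitrophenyl member would lie below the other, both barriers taken in electronic energy above the separated molecules at ωB97M-V/def2-TZVP//B3LYP-D3(BJ)/def2-SVP in the gas phase, came out 3.3 kcal/mol too large.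

What does the swap on N9 do to the barrier, going from one member to the other? In the calculation, the barrier in electronic energy above the separated molecules at ωB97M-V/def2-TZVP//B3LYP-D3(BJ)/def2-SVP in the gas phase of the 4-nitrophenyl member lies 1.3 kcal/mol above that of the methoxymethyl member.

Now the transition states, one bond at a time. Bond orders are Wiberg bond orders in the IAO basis and charges are IAO charges, at B3LYP-D3(BJ)/def2-SVP. Overall, the transition state is early in both members. The change sits on N9, and the bond that N9 gains is N9-C1. Its partner is N5-C7, at the other end of the azide. N5-C7 and N9-C1 are about equally far along at the transition state of the 4-nitrophenyl member. Turning to the other azide, at the transition state of the methoxymethyl member, N9-C1 and N5-C7 are about equally far along.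

Next, the charges on the reacting atoms, beginning where the group is attached. On that atom, the charge on N9 at the transition state of the 4-nitrophenyl member, -0.17 e, is more positive than that at the transition state of the methoxymethyl member, -0.22 e. At the alkyne end that bonds to it, the charge on C1 at the transition state of the methoxymethyl member, -0.19 e, is more negative than that at the transition state of the 4-nitrophenyl member, -0.16 e. At the far end of the azide, the charge on N5 at the transition state of the 4-nitrophenyl member, -0.13 e, is more positive than that at the transition state of the methoxymethyl member, -0.16 e. For the remaining measures, the two members are about the same in the mean share of their change in bond order that the two forming bonds have made, the charge on C7 and the synchronicity, all at the transition state.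

At the end of the step, with the ring closed, the reaction energy in electronic energy between the separate, relaxed molecules of the two sides at ωB97M-V/def2-TZVP//B3LYP-D3(BJ)/def2-SVP in the gas phase for the methoxymethyl member, -76.6 kcal/mol, is lower than that for the 4-nitrophenyl member, -72.3 kcal/mol.

Last come the barriers from the method used for the geometries, where the barrier in electronic energy above the separated molecules at B3LYP-D3(BJ)/def2-SVP in the gas phase for the methoxymethyl member, 12.7 kcal/mol, and that for the 4-nitrophenyl member, 13.5 kcal/mol, are about the same.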